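Which bonds have to be made and broken in `C/[CH:2]=[CH:6]/[CH:4]=[CH:1]/Cl.Fc1c(F)c(F)c(C[CH:5]=[O:3])c(F)c1F>>C[C@@H:2]1[CH:6]=[CH:4][C@H:1](Cl)[C@H:5](Cc2c(F)c(F)c(F)c(F)c2F)[O:3]1`? Two bonds form, C1-C5 and C2-O3. C5-O3 drops to a single bond. C1-C4 drops to a single bond, C6-C2 drops to a single bond as well, and C4-C6 rises to a double bond. Now read off the substituents: C1 carries the chlorine, C2 carries the methyl group, and C5 carries the methylene group that joins it to the pentafluorophenyl ring. What do you get at the end? A six-membered ring holding O3, with one carbon-carbon double bond in it. As drawn, from left to right, this step is a hetero-Diels-Alder reaction of a diene with a heterodienophile. At the saddle point the reacting atoms form a ring of six atoms, and the shape is endo.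

That saddle point was located at B3LYP-D3(BJ)/def2-SVP in gas phase, and the minima on both sides were optimised there too. Every other level you meet today is a single point on those same geometries. How high is the barrier at each level? And how far apart do the numbers stand for this one saddle point? Before any number, one convention: unless the sentence names something else, read every energy as electronic energy at B3LYP-D3(BJ)/def2-SVP in the gas phase and every barrier as measured from the separated molecules.

What does each step away from the geometry's own level do to the barrier? Start by keeping the functional and taking another basis set: from B3LYP-D3(BJ)/def2-SVP to B3LYP-D3(BJ)/6-31G(d)//B3LYP-D3(BJ)/def2-SVP the barrier, counted from the separated molecules, moves by 0.2 kcal/mol: the two values count as about the same; both barriers are in electronic energy in the gas phase. Now take another functional and another basis set with it, and from B3LYP-D3(BJ)/def2-SVP to M06-2X/6-311+G(d,p)//B3LYP-D3(BJ)/def2-SVP the barrier, counted from the separated molecules, rises by 4.3 kcal/mol; both barriers are in electronic energy in the gas phase. What about a third functional on the geometry's own basis set? From B3LYP-D3(BJ)/def2-SVP to ωB97X-D/def2-SVP//B3LYP-D3(BJ)/def2-SVP the barrier, counted from the separated molecules, rises by 4.2 kcal/mol; both barriers are in electronic energy in the gas phase. Keep that third functional and give it a new basis set: from B3LYP-D3(BJ)/def2-SVP to ωB97X-D/def2-TZVP//B3LYP-D3(BJ)/def2-SVP the barrier, counted from the separated molecules, rises by 9.4 kcal/mol; both barriers are in electronic energy in the gas phase.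

Where, then, do the barriers themselves stand? Level after level on the same structures (the saddle point and the minima on both sides, from B3LYP-D3(BJ)/def2-SVP), the barrier in electronic energy above the separated molecules in the gas phase reads 14.2 kcal/mol at B3LYP-D3(BJ)/def2-SVP, 14.4 kcal/mol at B3LYP-D3(BJ)/6-31G(d), 18.5 kcal/mol at M06-2X/6-311+G(d,p), 18.4 kcal/mol at ωB97X-D/def2-SVP and 23.6 kcal/mol at ωB97X-D/def2-TZVP.

And the two ends of the step, the open-chain pair and the ring? The calculation assigns the step a -28.7 kcal/mol reaction energy in electronic energy between the separate, relaxed molecules of the two sides at B3LYP-D3(BJ)/def2-SVP in the gas phase. With the other basis set, you read a -28.7 kcal/mol reaction energy in electronic energy between the separate, relaxed molecules of the two sides at B3LYP-D3(BJ)/6-31G(d)//B3LYP-D3(BJ)/def2-SVP in the gas phase. The second functional brings a -31.7 kcal/mol reaction energy in electronic energy between the separate, relaxed molecules of the two sides at M06-2X/6-311+G(d,p)//B3LYP-D3(BJ)/def2-SVP in the gas phase. The third functional comes with a -33.5 kcal/mol reaction energy in electronic energy between the separate, relaxed molecules of the two sides at ωB97X-D/def2-SVP//B3LYP-D3(BJ)/def2-SVP in the gas phase. Its new basis set closes the series with a -27.1 kcal/mol reaction energy in electronic energy between the separate, relaxed molecules of the two sides at ωB97X-D/def2-TZVP//B3LYP-D3(BJ)/def2-SVP in the gas phase.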